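Which bonds change in the step `COC(=O)[c:6]1c(=O)o[cH:1][cH:3][cH:4]1.CS/[CH:9]=[CH:5]/C>>COC(=O)[C@@:6]12C(=O)O[C@@H:1]([CH:3]=[CH:4]1)[C@H:5](C)[C@H:9]2SC`, and what is to be allowed for on its barrier?

The step drawn here, read from left to right, is a Diels-Alder reaction of a 2-pyrone with an alkene.

Two bonds have to be made, C6-C9 and C1-C5, and the drawing shows no bond that is broken outright. Written with alternating bonds, the pyrone ring has its double bonds at C6-C4 and C3-C1, and the alkene has its double bond at C9-C5. C6-C4 drops to a single bond, C3-C1 drops to a single bond and C9-C5 drops to a single bond, while C4-C3 rises to a double bond.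

The pyrone is a six-membered ring of five carbons and one oxygen: C6, the lactone carbonyl carbon, the ring oxygen, C1, C3 and C4. C6 carries the methyl ester group and is bonded to the lactone carbonyl carbon. C1 carries one hydrogen and is bonded to the ring oxygen. C3 and C4 each carry one hydrogen. In the alkene, C9 carries a methylthio group and one hydrogen, C5 carries a methyl group and one hydrogen, and these two groups stand trans across C9-C5 as drawn. C6 thus pairs with the sulfur-bearing carbon and C1 with the methyl-bearing carbon.

The product is bicyclic. A new six-membered carbon ring closes through C6, C9, C5, C1, C3 and C4, and the lactone carbonyl carbon and ring oxygen now form a bridge between C6 and C1. C6 has become a quaternary carbon that still bears the ester group, and C6, C1, C5 and C9 are stereocentres as drawn.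

Geometries from B3LYP-D3(BJ)/def2-SVP; on them electronic energies in the gas phase, barriers from the separated molecules. This step's barrier reads 9.1 kcal/mol at B3LYP-D3(BJ)/def2-SVP and 15.1 kcal/mol at ωB97M-V/def2-TZVP, a move by +6.0 kcal/mol. The class's own record, 36 steps computed alike: a median move of +4.8 kcal/mol, eight of ten from +3.9 kcal/mol to +6.6 kcal/mol: this step lies inside that span. What to allow for on a next step of this class computed alike: 1.8 kcal/mol around the barrier at B3LYP-D3(BJ)/def2-SVP with the class's median added, as in eight of ten or more of these steps. On this step itself 9.1 kcal/mol with the median added gives 13.9 kcal/mol, 1.2 kcal/mol from the 15.1 kcal/mol at ωB97M-V/def2-TZVP: within that allowance; without the median added the miss is 6.0 kcal/mol; this step is itself among the 36 steps counted.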